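Both paths start from the same two molecules, `Clc1ccc([C:8]#[N+:7][S-:1])cc1` and `C[C:9]#[C:5]Br`, and they differ in which alkyne carbon goes to which end of the first molecule. In that first molecule C8 carries the para-chlorophenyl ring and is triple-bonded to N7, which bears the formal plus charge, and S1, bonded to N7, bears the formal minus charge. In the second, a triple bond joins C9, which carries the methyl group, to C5, which carries the bromine. C8 and S1 are the two ends that take up the alkyne carbons, and two new bonds form on each path. The bromo-bearing carbon at carbon path is the reaction `Clc1ccc([C:8]#[N+:7][S-:1])cc1.C[C:9]#[C:5]Br>>C[c:9]1[s:1][n:7][c:8](-c2ccc(Cl)cc2)[c:5]1Br`. Here C8-C5 forms and S1-C9 forms, the bromine stands on the ring carbon next to C8, and the methyl group stands on C9 next to S1. The bromo-bearing carbon at sulfur path is the reaction `Clc1ccc([C:8]#[N+:7][S-:1])cc1.C[C:9]#[C:5]Br>>C[c:9]1[c:8](-c2ccc(Cl)cc2)[n:7][s:1][c:5]1Br`. Here C8-C9 forms and S1-C5 forms, the bromine stands on the ring carbon next to S1, and the methyl group stands on C9 next to C8. Both products, `Cc1snc(-c2ccc(Cl)cc2)c1Br` and `Cc1c(-c2ccc(Cl)cc2)nsc1Br`, are drawn with a five-membered ring.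

What separations do the partners show at each transition state? How high is each barrier, and which charges differ between the two transition states? Taking the pairing of C5 with C8, the optimised structure has C8-C5 at 2.38 Å and S1-C9 at 2.72 Å at the transition state of the bromo-bearing carbon at carbon path. Taking the pairing of C9 with C8, the optimised structure has C8-C9 at 2.42 Å and S1-C5 at 2.63 Å at the transition state of the bromo-bearing carbon at sulfur path. By bond order is meant the Wiberg bond order in the IAO basis, by charge the IAO charge, at B3LYP-D3(BJ)/def2-SVP. How far has each new bond come? At the transition state of the bromo-bearing carbon at carbon path, S1-C9 and C8-C5 are about equally far along, and at the transition state of the bromo-bearing carbon at sulfur path, S1-C5 and C8-C9 are about equally far along. As for the place of these saddle points on the way to the products, the transition state is early in both paths.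

Now the energies. What follows is electronic energy at ωB97M-V/def2-TZVP on geometries from B3LYP-D3(BJ)/def2-SVP in the gas phase wherever nothing else is named, with each barrier counted from the separated molecules. In the calculation, from the bromo-bearing carbon at carbon path to the bromo-bearing carbon at sulfur path the barrier in electronic energy above the separated molecules at ωB97M-V/def2-TZVP//B3LYP-D3(BJ)/def2-SVP in the gas phase goes up by 2.0 kcal/mol, from 12.5 kcal/mol to 14.5 kcal/mol. The bromo-bearing carbon at carbon path is favoured over the bromo-bearing carbon at sulfur path, of the paths computed. For comparison, the barrier in electronic energy above the separated molecules at B3LYP-D3(BJ)/def2-SVP in the gas phase on the bromo-bearing carbon at carbon path, 9.0 kcal/mol, is lower than that on the bromo-bearing carbon at sulfur path, 11.0 kcal/mol. Turning to the two products, the reaction energy in electronic energy between the separate, relaxed molecules of the two sides at ωB97M-V/def2-TZVP//B3LYP-D3(BJ)/def2-SVP in the gas phase on the bromo-bearing carbon at sulfur path, -87.8 kcal/mol, is higher than that on the bromo-bearing carbon at carbon path, -89.6 kcal/mol.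

Which charges at the saddle points stand side by side? At C8, the charge on C8 at the transition state of the bromo-bearing carbon at carbon path, 0.13 e, and that at the transition state of the bromo-bearing carbon at sulfur path, 0.11 e, are about the same. Both alkyne carbons carry charge as well. Where C5 meets C8, the optimised structure has a charge of -0.26 e on C5 at the transition state of the bromo-bearing carbon at carbon path and a charge of -0.02 e on C9. Where C5 meets S1, it has a charge of -0.20 e on C5 at the transition state of the bromo-bearing carbon at sulfur path and a charge of -0.08 e on C9. At S1, the end of the chain that takes a new bond on both paths, the charge on S1 at the transition state of the bromo-bearing carbon at sulfur path, 0.07 e, is more positive than that at the transition state of the bromo-bearing carbon at carbon path, 0.03 e. Does the barrier go with the charge on S1? In this pair the lower barrier in electronic energy above the separated molecules at ωB97M-V/def2-TZVP//B3LYP-D3(BJ)/def2-SVP in the gas phase goes with the less positive charge on S1 at the transition state.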